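The problem is this reaction: `C[C:4](O[CH:2](N)[CH:1]=O)=[O:7]>>C[C:4]1([O:7][CH:1]=O)O[CH:2]1N`. How high is the barrier, and how long are the three forming and breaking bonds C2-C4, C1-O7 and C2-C1 at the transition state? The convention of the answer is as follows: the level is B3LYP-D3/TZVP in the gas phase and the energies are given in electronic energy, unless something else is named; a barrier is counted from the reactant as the data set optimised it on its own. The energies are the RGD1 data set's own, at B3LYP-D3/TZVP; the set assigned the saddle point to this reaction with a trained classifier and reports no path followed from it at a DFT level; bond orders and charges are ours, at B3LYP-D3(BJ)/def2-SVP on the data set's geometries.

Which bonds change? In the reactant `C[C:4](=[O:7])O[CH:2](N)[CH:1]=O`, C2 carries an amino group, the formyl carbon C1 and the ester oxygen that ties it to C4. C4 carries a methyl group and is doubly bonded to O7. In the product `C[C:4]1([O:7][CH:1]=O)O[CH:2]1N`, the formyl group sits on O7. C2-C1 breaks and C1-O7 forms. C2-C4 forms as well, and with the ester oxygen that already bridges these two carbons a ring of three atoms closes. C4-O7 drops to a single bond.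

What kind of transition state is this? The four reacting atoms C1, C2, C4 and O7 make up a ring of four atoms, and the formyl carbon is handed from C2 to O7 across it within one molecule.

How high should the barrier be? The forecaster reasoned that the ester group would give up its stabilisation as C4 becomes tetrahedral. It reasoned that the small ring of the product would be costly and fragile. The forecaster thought that the amino group on C2 should help somewhat while C2-C1 loosens. The forecaster judged that a bridging formyl carbon in so compact an arrangement would be awkward, and it expected a very high barrier with no outside helper at hand, yet one below a homolytic cleavage.

For this step the calculation gives a barrier of 80.9 kcal/mol in electronic energy at B3LYP-D3/TZVP in the gas phase (above the reactant as the data set optimised it on its own). On the height: the blind forecast of 58.0 kcal/mol for the barrier in electronic energy at B3LYP-D3/TZVP in the gas phase (above the reactant as the data set optimised it on its own) came out 22.9 kcal/mol too low.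

What does the product side cost? The calculation gives a reaction energy of 23.4 kcal/mol in electronic energy at B3LYP-D3/TZVP in the gas phase (between the molecules of the two sides, each as the data set optimised it on its own). For the way back it gives a reverse barrier of 57.5 kcal/mol in electronic energy at B3LYP-D3/TZVP in the gas phase (above the product as the data set optimised it on its own).

Where does the formyl carbon stand at the saddle point? The forecaster pictured C1 held about evenly between its old and its new partner. It expected the breaking carbon-carbon bond to be somewhat the longer of the two, since that bond is the one being given up.

The calculated geometry shows a C1-O7 distance of 1.47 Å at the transition state and a C2-C1 distance of 2.27 Å. On the new carbon-oxygen contact: the forecast of 1.95 Å for C1-O7 came out 0.48 Å too long. On the old carbon-carbon contact: the forecast of 2.05 Å for C2-C1 came out 0.22 Å too short.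

How far has the ring closure come? The third distance comes out as a C2-C4 distance of 1.98 Å. For what comes next, by bond order is meant the Wiberg bond order in the IAO basis, by charge the IAO charge, at B3LYP-D3(BJ)/def2-SVP on the data set's geometries. On the shares of change: C1-O7 has made 70% of its change in bond order at the transition state, and C2-C1 has made 73% of its change in bond order. For the ring-closing bond, C2-C4 has made 41% of its change in bond order. On the two new bonds side by side: the bond order of C1-O7 at the transition state, 0.80, is larger than that of C2-C4, 0.39. The former double bond shows a bond order of 1.14 for C4-O7 at the transition state. On where the saddle point lies: the saddle point is late.

In short: a barrier of 80.9 kcal/mol in electronic energy at B3LYP-D3/TZVP in the gas phase (above the reactant as the data set optimised it on its own); C2-C4 at 1.98 Å and C1-O7 at 1.47 Å and C2-C1 at 2.27 Å at the transition state.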